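Start with what sits at the reacting atoms in `FC(F)(F)[C:4]#[N+:2][O-:8].c1coc([CH:1]=[O:7])n1>>FC(F)(F)[C:4]1=[N:2][O:8][C@@H:1](c2ncco2)[O:7]1`. As drawn, from left to right, this step is a 1,3-dipolar cycloaddition of a nitrile oxide to a carbonyl group. What does C4 carry? It carries a trifluoromethyl group, and you see it joined to N2 by a triple bond. N2 bears a formal positive charge, and its neighbour O8 bears a formal negative one. And the second molecule? It is an aldehyde: C1 carries one hydrogen and is double-bonded to O7, and its third substituent is an oxazole ring, attached through the ring carbon that stands between the ring oxygen and the ring nitrogen. Which bonds must change? Two bonds form: C4-O7 joins the nitrile carbon to the carbonyl oxygen, and O8-C1 joins the oxide oxygen to the carbonyl carbon. O7-C1 drops to a single bond, and C4-N2 is drawn as a double bond on the right. What do you get? You get a five-membered ring of C4, N2, O8, C1 and O7, with no formal charges. C1 now bears four different substituents, and the drawing gives it one definite configuration. As its zero a barrier has the separated molecules; every barrier here is an electronic energy at B3LYP-D3(BJ)/def2-SVP; every structure stays as optimised in the gas phase; a solvent model changes the energy alone. In the gas phase this step's barrier is 11.3 kcal/mol; in a conductor-like polarizable continuum model of toluene it is 12.6 kcal/mol; that makes a shift of +1.3 kcal/mol. With 72 steps of this class counted, the median shift of the barrier is +1.5 kcal/mol; eight of ten lie between +1.2 kcal/mol and +1.9 kcal/mol; this step, itself counted, lies within that span. Turning to a further step of this class, the estimate of the barrier in the conductor-like model of toluene is the value in the gas phase plus 1.5 kcal/mol, in most cases within 0.4 kcal/mol, the span's greatest distance from the median; the margin is on the shift alone, not on how true the continuum model is. This step's barrier by the rule is 11.3 kcal/mol plus 1.5 kcal/mol, which is 12.8 kcal/mol, while the conductor-like model of toluene gives 12.6 kcal/mol; the gap, 0.2 kcal/mol, lies inside the margin; had nothing been added, 1.3 kcal/mol would lie between the two.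

How often such an estimate holds was counted on some computed cases of the class; for further cases it may hold less often.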